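`O=[N+]([O-])c1ccc([C@H:2]([C:8]#[CH:5])[O:9][CH:3]=[CH2:7])cc1`

The reacting atoms form a ring of six at the transition state: C2, C8, C5, C7, C3 and O9. In the reactant `O=[N+]([O-])c1ccc([C@H:2]([C:8]#[CH:5])[O:9][CH:3]=[CH2:7])cc1` five of the six links of that ring are already bonds. C2 carries the nitrophenyl group, the alkyne carbon C8 and the ether oxygen O9. C8 is triply bonded to the terminal carbon C5. On the other side of O9 stands the vinyl group, C3 doubly bonded to the methylene end C7. Only C7 and C5 have no bond between them.

What has to happen to reach `O=[N+]([O-])c1ccc([CH:2]=[C:8]=[CH:5][CH2:7][CH:3]=[O:9])cc1`? C7-C5 forms and O9-C2 breaks. Around these two, four bonds shift. C3-O9 rises to a double bond, which gives the aldehyde. C2-C8 rises to a double bond, and C8-C5 drops to a double bond, which leaves an allene running from C2 over C8 to C5. C7-C3 drops to a single bond. The whole change reads `O=[N+]([O-])c1ccc([C@H:2]([C:8]#[CH:5])[O:9][CH:3]=[CH2:7])cc1>>O=[N+]([O-])c1ccc([CH:2]=[C:8]=[CH:5][CH2:7][CH:3]=[O:9])cc1`.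

Three things are open. Where on the way does the transition state lie? Which of the two bonds, the one made or the one broken, has come further there? And how high is the barrier?

Two conventions are needed to follow the path. For the bonds, by bond order is meant the Wiberg bond order in the IAO basis. For the energies, unless something else is named, an energy here is an electronic energy at B3LYP-D3(BJ)/def2-SVP in the gas phase, and a barrier is counted from the minimum at the reactant end of the path.

Does the path pass through any resting place between the two ends? In the calculation the path has a single stage.

Where do the two ends of the open link, C7 and C5, stand near the start of the stretch, and what holds O9 to C2 there? The computed path shows that at 4% of the stretch of the path in which the bonds change the electronic energy at B3LYP-D3(BJ)/def2-SVP in the gas phase is 12.4 kcal/mol above the minimum at the reactant end of the path, with C7-C5 at 2.79 Å (bond order 0.03), O9-C2 at 1.48 Å (0.86).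

The next place to look is the top of the energy profile, again at the gap between C7 and C5 and at the link from O9 to C2. There, at 39% of that stretch the energy is 22.8 kcal/mol, with C7-C5 at 2.43 Å (bond order 0.23), O9-C2 at 1.88 Å (0.45).

Where does that put the saddle point among the bond changes? Judged by how far the bond changes have come, the transition state is early.

Which of the two bonds has come further at this point? According to the bond orders, at the transition state, O9-C2 is further along than C7-C5.

How does this look over the whole stretch? For the breaking bond, O9-C2 reaches half of its change at 38% of the stretch of the path in which the bonds change. For the forming bond, C7-C5 reaches half of its change at 60% of that stretch.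

What remains is the height of the barrier, and what a second level makes of the same geometries. The path's own profile corresponds to a 22.8 kcal/mol barrier in electronic energy above the minimum at the reactant end of the path at B3LYP-D3(BJ)/def2-SVP in the gas phase. A single-point evaluation on those structures yields a 29.5 kcal/mol barrier in electronic energy above the minimum at the reactant end of the path at ωB97M-V/def2-TZVP//B3LYP-D3(BJ)/def2-SVP in the gas phase.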